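The case under discussion is the step `CO[c:4]1[n:5][n:3][cH:9][n:8][n:2]1.CC(=O)O[CH:10]=[C:11](C)C>>CO[C@:4]12[N:5]=[N:3][C@H:9]([N:8]=[N:2]1)[C@@H:10](OC(C)=O)[C:11]2(C)C`. The forecaster thought of the ring at once as short of electrons and of the enol acetate as a source of them. As drawn, from left to right, this step is a Diels-Alder reaction of an azine with an alkene or allene. Partner A is `CO[c:4]1[n:5][n:3][cH:9][n:8][n:2]1`, which bears N2, N3, C4, N5, N8 and C9, and partner B is `CC(=O)O[CH:10]=[C:11](C)C`, which bears C10 and C11.

The drawn structures fix the cast. Partner A has a ring of six atoms, four of them nitrogen. The methoxy group stands on C4 and a hydrogen on C9. C10 carries the acetate oxygen, and C11 carries two methyl groups. Two bonds form, C4-C11 and C9-C10. In the product N2-N8 and N5-N3 are drawn as double bonds, and C11-C10 drops to a single bond.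

The forecaster reasoned that C4-C11 would join two substituted centres and trail the other contact. C9-C10 should be the shorter contact at the transition state, since it would join the unsubstituted ring carbon to the carbon bearing oxygen. Both forming bonds should still be long at that point. The forecaster pictured an early transition state. It reasoned that an exergonic addition would go with that position. For the barrier, the forecaster judged the enol acetate a moderate source of electrons. It reasoned that the methoxy group and the two methyl groups would each add to the climb. The forecaster assumed that the loss of entropy on joining two molecules would count as well.

The calculation takes these questions one at a time. For the energies that come next, unless the sentence names something else, read every energy as free energy (harmonic, 1 M) at M06-2X/def2-TZVP on geometries from B3LYP-D3(BJ)/def2-SVP in the gas phase and every barrier as measured from the separated molecules. The separate molecules offer two frontier pairings, and the gap from the HOMO of partner B to the LUMO of partner A at B3LYP-D3(BJ)/def2-SVP, 3.3 eV, is smaller than the gap from the HOMO of partner A to the LUMO of partner B at B3LYP-D3(BJ)/def2-SVP, 6.3 eV. The cost of reaching the saddle point can be split by partner. The 25.7 kcal/mol of electronic energy to distort partner A, the 17.2 kcal/mol of electronic energy to distort partner B and the electronic interaction energy of -28.8 kcal/mol between them add up to the barrier of 14.1 kcal/mol in electronic energy above the separated molecules at B3LYP-D3(BJ)/def2-SVP in the gas phase. In that split, the electronic distortion energy of partner A at B3LYP-D3(BJ)/def2-SVP in the gas phase, 25.7 kcal/mol, is larger than that of partner B, 17.2 kcal/mol. Between the two ends of the step lies a reaction energy of 0.7 kcal/mol in free energy (harmonic, 1 M) between the separate, relaxed molecules of the two sides at M06-2X/def2-TZVP//B3LYP-D3(BJ)/def2-SVP in the gas phase. For the height of the saddle point, the barrier in free energy (harmonic, 1 M) above the separated molecules in the gas phase, always with the saddle point and the minima on both sides as optimised at B3LYP-D3(BJ)/def2-SVP, comes to 28.8 kcal/mol at B3LYP-D3(BJ)/def2-SVP, 34.3 kcal/mol at B3LYP-D3(BJ)/def2-TZVP, 29.9 kcal/mol at PBE0-D3(BJ)/def2-TZVP, 36.3 kcal/mol at ωB97X-D/def2-TZVP and 32.7 kcal/mol at M06-2X/def2-TZVP. The blind forecast of 24.0 kcal/mol for the barrier in free energy (harmonic, 1 M) above the separated molecules at M06-2X/def2-TZVP//B3LYP-D3(BJ)/def2-SVP in the gas phase was 8.7 kcal/mol too low.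

The geometry of the saddle point comes next. The optimised structure has C4-C11 at 2.22 Å at the transition state, with C4-C11 at 1.58 Å at the product end of the path. The blind forecast of 2.55 Å for C4-C11 at the transition state was 0.33 Å too long. At the other new bond the calculation locates C9-C10 at 1.99 Å, with C9-C10 at 1.55 Å at the product end of the path. The blind forecast of 2.15 Å for C9-C10 at the transition state was 0.16 Å too long.

The electronic structure at the same point adds detail, and the bond orders are of Wiberg's kind, in the IAO basis and the charges are IAO charges, at B3LYP-D3(BJ)/def2-SVP. Between the molecules, partner B has given up 0.17 e of charge at the transition state, and partner A has taken up 0.17 e of charge at the transition state. The new contacts carry C4-C11 with a bond order of 0.33 at the transition state and C9-C10 with a bond order of 0.46. The old alkene link stands as C11-C10 with a bond order of 1.34. Within the ring, the two nitrogen-nitrogen links appear as N2-N8 with a bond order of 1.64 and N5-N3 with a bond order of 1.59. The ring bonds at C4 appear as C4-N2 with a bond order of 1.16 and C4-N5 with a bond order of 1.20, and those at C9 as N8-C9 with a bond order of 1.18 and N3-C9 with a bond order of 1.19.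

How far have the new bonds come? C4-C11 has covered 36% of the way to its product bond order, and C9-C10 has covered 50% of the way to its product bond order. On average the two forming bonds stand at 43% of their change in bond order, and the structure has a synchronicity of 0.85 at the transition state. Along the path the bonds change in one stage. On the position of the saddle point along the path, the blind forecast that the transition state would be early does not hold: the saddle point is central. On the same geometries the more reliable ωB97M-V/def2-TZVP gives this step a reaction energy of -3.0 kcal/mol in free energy. In free energy the step is therefore downhill, not uphill.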